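Student: How does this boron compound add to the triple bond, and what does it cost?

Tutor: How far apart do the four reacting atoms stand at the saddle point? To reach that question, begin with the drawing: `FC(F)(F)[C:3]#[CH:5].CCO[BH:1]OCC>>CCO[B:1](OCC)/[CH:5]=[CH:3]/C(F)(F)F`.

As drawn, from left to right, this step is a hydroboration of an alkyne by a free monomeric borane, boron and hydrogen adding to one side over four centres.

Partner A is `[CH:5]#[C:3]C(F)(F)F`, which bears C3 and C5, and partner B is `CCO[BH:1]OCC`, which bears B1 and H1. Now read the two sides atom by atom. C3 carries the trifluoromethyl group and C5 carries a hydrogen, while B1 carries two ethoxy groups and H1. Two bonds form, C5-B1 and C3-H1, and B1-H1 breaks. C5-C3 is drawn triple on the left and double on the right. In the product, H1 and the trifluoromethyl group share C3, and boron stands on C5.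

Several things are still open. How far has each bond come at the saddle point? Which partner gives electrons to the other? How high is the barrier, and where does the step end?

Take the geometry. The optimised saddle point has C5-B1 at 1.87 Å and C3-H1 at 1.64 Å and B1-H1 at 1.28 Å at the transition state. On the reactant side stands B1-H1 measuring 1.21 Å at the reactant end of the path. On the product side stand C5-B1 measuring 1.57 Å at the product end of the path and C3-H1 measuring 1.09 Å.

Lengths of different bonds are hard to set side by side, and a common measure helps. Here, by bond order is meant the Wiberg bond order in the IAO basis, by charge the IAO charge, at B3LYP-D3(BJ)/def2-SVP. C5-B1 has covered 48% of the way to its product bond order at the transition state, while C3-H1 has covered 21% of the way to its product bond order. And the bond that breaks? B1-H1 has covered 34% of the way to its product bond order.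

Which of the two new bonds is ahead? At the transition state, C3-H1 is less advanced than C5-B1; the bond order of C5-B1 at the transition state, 0.46, is larger than that of C3-H1, 0.19. Where does this point lie between the two ends? The three forming and breaking bonds have made 34% of their change in bond order on average at the transition state, and the saddle point is early. As for the course of the path, along the path the bonds change in one stage.

Next, the electrons. For the two frontier orbital pairings, the gap from the HOMO of partner A to the LUMO of partner B at B3LYP-D3(BJ)/def2-SVP, 9.9 eV, is larger than the gap from the HOMO of partner B to the LUMO of partner A at B3LYP-D3(BJ)/def2-SVP, 7.5 eV. As for charge, partner A has given up 0.08 e of charge at the transition state, and partner B has taken up 0.08 e of charge at the transition state.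

Now the cost. Here, unless the sentence names something else, read every energy as free energy (low modes after Grimme, 1 atm) at ωB97X-D/def2-SVP on geometries from B3LYP-D3(BJ)/def2-SVP in the gas phase and every barrier as measured from the separated molecules. The climb to the saddle point comes out as a barrier of 43.4 kcal/mol at ωB97X-D/def2-SVP//B3LYP-D3(BJ)/def2-SVP in the gas phase, in free energy (low modes after Grimme, 1 atm), above the separated molecules. And where does the step end? Next comes a reaction energy of -45.7 kcal/mol at ωB97X-D/def2-SVP//B3LYP-D3(BJ)/def2-SVP in the gas phase, in free energy (low modes after Grimme, 1 atm), between the separate, relaxed molecules of the two sides.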